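`COC(=O)[N-:9][N+:7](C)=[CH2:4].C[Se][CH:2]=[CH2:6]`

The bonds to watch are C4-C2, N9-C6, C4-N7 and C2-C6 in `COC(=O)[N-:9][N+:7](C)=[CH2:4].C[Se][CH:2]=[CH2:6]>>COC(=O)[N:9]1[N:7](C)[CH2:4][C@@H:2]([Se]C)[CH2:6]1`. As drawn, from left to right, this step is a 1,3-dipolar cycloaddition of an azomethine imine to an alkene.

The azomethine imine `[CH2:4]=[N+:7](C)[N-:9]C(=O)OC` is neutral overall and carries two formal charges: plus on N7 and minus on N9. N7 also bears a methyl group and is double-bonded to C4, a methylene end. N9 bears the methoxycarbonyl group, with the carbonyl carbon joined directly to it. The alkene `[CH2:6]=[CH:2][Se]C` has a methylseleno group: selenium is bonded to C2, which carries one hydrogen, and C6 is the methylene end of the double bond. C4-C2 forms and ties C4 to the carbon that bears selenium. N9-C6 forms and ties the negatively charged nitrogen to the methylene end of the alkene. C4-N7 drops to a single bond, and C2-C6 drops to a single bond. The product `COC(=O)[N:9]1[CH2:6][C@H:2]([Se]C)[CH2:4][N:7]1C` is a five-membered ring of N9, N7, C4, C2 and C6 with no formal charges, and C2 is a stereocentre with its configuration drawn.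

Nothing was optimised in a solvent model: the gas-phase geometries are kept, and the energy in such a model is computed on them as they are; the barriers told here are electronic energies, all at B3LYP-D3(BJ)/def2-SVP; each barrier stands above the separated molecules. This step's barrier is 5.2 kcal/mol in a conductor-like polarizable continuum model of acetonitrile and 3.7 kcal/mol in the SMD (solvation model based on density) continuum model of acetonitrile, a shift of -1.5 kcal/mol with the change of model. With 247 steps of this class counted, the median shift of the barrier is -0.7 kcal/mol; eight of ten lie between -1.2 kcal/mol and -0.4 kcal/mol; this step, itself counted, lies below that span. If a further step of this class is in question, its barrier in the conductor-like model of acetonitrile less 0.7 kcal/mol stands for the one in the SMD model of acetonitrile, the margin being 0.5 kcal/mol (so far does the span reach from its median); the margin is as wide as the shift scatters in the class and says nothing of a model's accuracy; more than half of the median shift is margin here (0.5 kcal/mol of 0.7 kcal/mol): the direction carries to a further step, the size much less so. For the step at hand, 5.2 kcal/mol less 0.7 kcal/mol gives 4.5 kcal/mol; the barrier computed in the SMD model of acetonitrile is 3.7 kcal/mol, a distance of 0.8 kcal/mol, outside the margin; the barrier in the conductor-like model of acetonitrile, left as it is, lies 1.5 kcal/mol from the value computed in the SMD model of acetonitrile.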